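What happens in this step, and how far does its barrier depend on the kind of calculation used for it?

Begin with the groups as drawn in `[H]/N=C(N)\[C:9](C)=[CH:5]\[NH:3]N=C>>[H]/N=C(/N)[C@:9]1(C)[CH-:5][N@@H+:3]1N=C`: C9 carries a methyl group and an amidine group, C5 carries one hydrogen, and N3 carries one hydrogen and a second nitrogen. In this step, as in every member of its class, a carbon-nitrogen bond forms and a carbon-carbon double bond becomes a single bond; the members are steps that start from one molecule, all from a public data set and recomputed here. The class takes in which changing bonds share an atom and leaves out all else in a structure; in size the members go up to 10 non-hydrogen atoms.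

The reactant is one open chain with the carbon-carbon double bond between C5 and C9 in its middle. The amidine carbon is bonded directly to C9, and it bears an amino group and a double bond to an imine nitrogen with its hydrogen. The second nitrogen on N3 has a double bond to a methylene end. N3 is bonded to C5, one atom away from C9. In the step, N3-C9 forms and C9-C5 drops to a single bond. The product holds a three-membered ring of N3, C5 and C9. In that ring C9 bears the methyl group and the amidine carbon, N3 bears a hydrogen, the second nitrogen and a formal positive charge, and C5 bears a hydrogen and a formal negative charge.

Barriers from the minimum at the reactant end of the path, in electronic energy, in the gas phase, on geometries optimised at B3LYP-D3(BJ)/def2-SVP. At M06-2X/def2-TZVP this step's barrier is 79.2 kcal/mol, at ωB97M-V/def2-TZVP 77.6 kcal/mol: a move by -1.6 kcal/mol. In its class, 96 steps computed alike, the same change comes to -1.2 kcal/mol in the median and to between -2.0 kcal/mol and 0.0 kcal/mol in eight of ten: this step lies inside that span. For a next step computed alike expect the barrier at ωB97M-V/def2-TZVP within 1.2 kcal/mol of its barrier at M06-2X/def2-TZVP plus the class's median: of the steps counted, eight of ten or more bear that out. Taken as it is, this step's barrier at M06-2X/def2-TZVP misses the one at ωB97M-V/def2-TZVP by 1.6 kcal/mol; once the median is added the distance is 0.4 kcal/mol (the sum: 78.0 kcal/mol): within the allowance. This step belongs to the 96 steps counted.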